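How high is the barrier when dimethylborane meets acetylene, and what margin should I keep for a further step like it?

Look first at what sits on the reacting atoms in `[CH:6]#[CH:3].C[BH:5]C>>C[B:5](C)[CH:6]=[CH2:3]`. In acetylene, `[CH:6]#[CH:3]`, C6 and C3 are joined by a triple bond, and each bears one hydrogen and no other group; the two carbons are alike as drawn. In dimethylborane, `C[BH:5]C`, B5 bears two methyl groups and the hydrogen H5. Neither molecule carries a formal charge. The step drawn here, read from left to right, is a hydroboration of an alkyne by a free monomeric borane, boron and hydrogen adding to one side over four centres. The four centres are B5, H5, C6 and C3. The C6-B5 bond forms, the C3-H5 bond forms, and the B5-H5 bond breaks. The product, `[CH2:3]=[CH:6][B:5](C)C`, has a C6-C3 double bond where the alkyne had a triple one; C6 now bears boron and one hydrogen, C3 bears two hydrogens, and B5 bears two methyl groups and C6.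

One level throughout, B3LYP-D3(BJ)/def2-SVP, geometries and harmonic frequencies included; 298.15 K, ideal gases at 1 atm each; in this class two molecules meet at the saddle point; each barrier is taken from the separated molecules. Three terms lead from the electronic barrier to the free energy of activation: zero-point energy, thermal enthalpy, and minus the temperature times the entropy, each as a change. This step's barrier: 2.4 kcal/mol in electronic energy, 14.5 kcal/mol in free energy; the correction is +12.1 kcal/mol. By itself the entropy term is +11.2 kcal/mol: two molecules that moved freely are one unit at the saddle point, and that motion is now vibration. 76 of this class's steps give a median correction of +13.5 kcal/mol; their middle four fifths span +10.9 kcal/mol to +14.5 kcal/mol; the step told here lies inside that range. The rule to carry over: electronic barrier plus 13.5 kcal/mol gives the barrier in free energy, within 2.6 kcal/mol for at least four in five counted steps. This step's own sum, 15.9 kcal/mol, misses the computed 14.5 kcal/mol by 1.4 kcal/mol: inside the margin.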